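Question: for the rearrangement `Br[C:5]([O:3][CH2:2][CH:4]=[CH2:1])=[CH2:7]>>Br[C:5](=[O:3])[CH2:7][CH2:1][CH:4]=[CH2:2]`, how does the molecule pass from reactant to product, where on the path does the transition state lie, and in what sequence do the main bonds change?

Start with what the drawing of `Br[C:5]([O:3][CH2:2][CH:4]=[CH2:1])=[CH2:7]` shows. C5 carries a bromine atom, the ether oxygen O3 and a double bond to the methylene carbon C7. O3 is joined through the methylene carbon C2 to C4, and C4 is doubly bonded to the terminal methylene carbon C1. The product `Br[C:5](=[O:3])[CH2:7][CH2:1][CH:4]=[CH2:2]` is an acyl bromide with a terminal alkene at the other end of the chain. Comparing the two drawings, C7-C1 forms and O3-C2 breaks. C5-O3 rises to a double bond, and so does C2-C4. C7-C5 drops to a single bond, and C4-C1 does the same. The six reacting atoms make up a ring of six atoms at the transition state, in the chair shape.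

What would one expect from the structures alone? The forecaster reasoned that a withdrawing bromine on C5 should steady the negative charge growing on the oxygen side, so it expected the barrier to lie a little below that of the unsubstituted parent. The forecaster thought the carbon-oxygen bond O3-C2 to be weak and polarized, and it thought the oxygen lone pairs eager to become the carbonyl group. The breaking of O3-C2 was therefore expected to run ahead of the forming of C7-C1. On position, the forecaster argued that the release of energy should push the transition state forward of the midpoint (a mistake if that means toward the product, since by the Hammond postulate a release of energy moves a transition state toward the reactant), but it judged that the openness of the ring would keep it near the middle, and its guess was central. No intermediate and no plateau were expected, so the path should cross its one saddle in a single continuous stage.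

Now to the calculation, with two conventions fixed at the outset. For the energies, the level is B3LYP-D3(BJ)/def2-SVP in the gas phase and the energies are given in electronic energy, unless something else is named; a barrier is counted from the minimum at the reactant end of the path. For the bonds, by bond order is meant the Wiberg bond order in the IAO basis.

The place to look at is the top of the energy profile, with attention on the two ends of the ring, where C7 faces C1 and where O3 faces C2. There, 35% into the stretch of the path in which the bonds change, the electronic energy at B3LYP-D3(BJ)/def2-SVP in the gas phase stands at 16.9 kcal/mol above the minimum at the reactant end of the path; C7-C1 is 2.47 Å long (bond order 0.25), O3-C2 is 1.89 Å long (0.45). The height of this saddle point comes out as a barrier of 16.9 kcal/mol in electronic energy above the minimum at the reactant end of the path at B3LYP-D3(BJ)/def2-SVP in the gas phase. A single-point energy on the same geometry yields a barrier of 22.2 kcal/mol in electronic energy above the minimum at the reactant end of the path at ωB97M-V/def2-TZVP//B3LYP-D3(BJ)/def2-SVP in the gas phase. On the height: the blind forecast of 25.0 kcal/mol for the barrier in electronic energy above the minimum at the reactant end of the path at B3LYP-D3(BJ)/def2-SVP in the gas phase was 8.1 kcal/mol too high. Concerning where the saddle sits, the blind forecast that the transition state would be central does not hold: judged by how far the bond changes have come, the transition state is early.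

Beyond the saddle, the same two distances are the ones to watch, along with the energy relative to the starting minimum. On the product side, 77% into the stretch of the path in which the bonds change, the electronic energy at B3LYP-D3(BJ)/def2-SVP in the gas phase stands at 1.3 kcal/mol below the minimum at the reactant end of the path; C7-C1 is 1.95 Å long (bond order 0.74), O3-C2 is 2.29 Å long (0.09).

What remains is the sequence and the course of the path. As for the sequence, the blind forecast that O3-C2 would change before C7-C1 along the path holds: along the path O3-C2 changes before C7-C1. The forecast that the path would run in one stage holds: the path has a single stage.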